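In `[CH:6]#[N+:8][CH2-:1]` the terminal carbon C6 bears one hydrogen and is triple-bonded to N8, which carries the formal positive charge; N8 is also bonded to the methylene carbon C1, which carries the formal negative charge. In `COC[C:2]#[N:3]` the cyano carbon C2 bears a methoxymethyl group, and the cyano nitrogen N3 bears no substituent. The whole step is drawn as `[CH:6]#[N+:8][CH2-:1].COC[C:2]#[N:3]>>COC[C:2]1=[N:3][CH2:1][N:8]=[CH:6]1`. The step drawn here, read from left to right, is a 1,3-dipolar cycloaddition of a nitrile ylide to a cyano group. Two bonds form: C6-C2 joins the terminal carbon of the ylide to the cyano carbon, and C1-N3 joins the methylene carbon to the cyano nitrogen. C2-N3, a triple bond in the nitrile, is drawn as a double bond in the product. New in the product is a neutral five-membered ring of C2, N3, C1, N8 and C6, in which C1 is a methylene carbon between the two nitrogens and C6 is doubly bonded to N8.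

In this class two molecules meet at the saddle point; level, geometries and harmonic frequencies: B3LYP-D3(BJ)/def2-SVP; ideal gases, 298.15 K, 1 atm each; barriers count from the separated molecules. From electronic to Gibbs free energy a barrier adds three changes: zero-point energy, thermal enthalpy, and entropy times minus the temperature. In free energy the barrier of this step reads 16.6 kcal/mol, in electronic energy 3.3 kcal/mol: they differ by the correction, +13.3 kcal/mol. By itself the entropy term is +12.4 kcal/mol: two molecules that moved freely are one unit at the saddle point, and that motion is now vibration. Counted over 34 of the class's steps, the correction has a median of +13.3 kcal/mol; the middle four fifths reach from +12.7 kcal/mol to +14.2 kcal/mol; the step told here lies inside that range. On a further step of the class add 13.3 kcal/mol to the electronic barrier and keep a margin of 0.9 kcal/mol: that held in at least four of five counted steps. Here: 3.3 kcal/mol plus 13.3 kcal/mol makes 16.6 kcal/mol, against 16.6 kcal/mol computed: 0.0 kcal/mol apart, inside the margin.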